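Which bonds have to be made and broken in `C[C:7](C)=[CH2:2].C=C[CH:3]([OH:4])[CH:6]=O>>C=C[CH:3]=[O:4].C[C:7](C)([CH:6]=O)[CH3:2]`, and how far is the barrier of this step corrected?

C2-H4 and C7-C6 have to be made, and H4-O4 and C6-C3 have to be broken. The steps of one class all share one pattern of changing bonds between the same elements; in this step a carbon-carbon bond forms, a carbon-hydrogen bond forms, a carbon-carbon bond breaks, a hydrogen-oxygen bond breaks, a carbon-oxygen single bond becomes a double bond and a carbon-carbon double bond becomes a single bond; the members are steps that start from two molecules, taken from a public data set and computed anew. In the steps of one class the same bonds change and the same ones share an atom; the members have at most 10 non-hydrogen atoms.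

Take the two molecules in turn. One partner, `[CH2:2]=[C:7](C)C`, is isobutene: its double bond joins C7, which bears two methyl groups, to C2, a methylene end. The other, `C=C[CH:3]([OH:4])[CH:6]=O`, is a hydroxy aldehyde of four carbons. Its C3 bears the hydroxyl group, a vinyl group, one hydrogen and the aldehyde carbon C6, and C6 bears one hydrogen and a doubly bonded oxygen.

H4 is the hydrogen on the hydroxyl oxygen O4, and the atom that takes it up is C2, the methylene end of isobutene. The aldehyde carbon C6 gives up its link to C3 and is taken up at C7, the other end of that double bond. C7-C2 drops to a single bond, and C3-O4 rises to a double bond. At the saddle point the reacting atoms C2, C7, C6, C3, O4 and H4 form a ring of six atoms. New in the products are the aldehyde group of `C=C[CH:3]=[O:4]`, acrolein, whose C3 bears a vinyl group, a hydrogen and the doubly bonded O4, and, in `C[C:7](C)([CH3:2])[CH:6]=O`, pivalaldehyde, a carbon C7 that bears four carbons: its two methyl groups, C2 as a new methyl group, and the aldehyde carbon C6.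

Measured from the separated molecules, the two barriers share one level, B3LYP-D3(BJ)/def2-SVP in the gas phase, which also gave geometries and harmonic frequencies; in this class two molecules meet at the saddle point. Zero-point energy is what a molecule's vibrations keep at absolute zero; a barrier takes in its change from starting point to saddle point. This step has an electronic barrier of 51.1 kcal/mol; with zero-point energy it stands at 48.7 kcal/mol: a correction of -2.4 kcal/mol. Counted over 67 of the class's steps, the correction has a median of -2.2 kcal/mol; the middle four fifths reach from -3.3 kcal/mol to -1.3 kcal/mol; the step told here lies inside that range. For a further step of the class: its electronic barrier less 2.2 kcal/mol, margin 1.1 kcal/mol: enough in at least four of five counted steps. What the median correction gives here, 48.9 kcal/mol, misses the computed 48.7 kcal/mol by 0.2 kcal/mol: inside the margin. On the same geometries the more reliable ωB97M-V/def2-TZVP gives this step an electronic barrier of 64.3 kcal/mol.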